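The forecaster thought first of a formyl group walking across an enol ester. Let us draw it so that we all see the same thing: `C/[C:6](O)=[C:1](\N)[O:4][CH:3]=O>>C[C:6](O)([CH:3]=O)[C:1](N)=[O:4]`. In the reactant `C/[C:6](O)=[C:1](\N)[O:4][CH:3]=O` the formyl carbon C3 hangs on the oxygen O4, and O4 sits on C1, which also bears the amino group. C1 is double-bonded to C6, the carbon with the methyl and the hydroxyl group. In the product `C[C:6](O)([CH:3]=O)[C:1](N)=[O:4]` the formyl group stands on C6. So C6-C3 forms and C3-O4 breaks. C1-O4 rises to a double bond, and C1-C6 drops to a single bond. The reacting atoms C1, O4, C3 and C6 close a ring of four atoms at the transition state.

Now the reasoning from the structures alone. The forecaster reasoned that the amino group on C1 and the hydroxyl group on C6 would push electron density into the double bond, so that C6 should be a good nucleophilic end toward C3. It reasoned that the nitrogen lone pair would stabilise the carbonyl growing on C1. These effects were expected to take the barrier below that of an unactivated analogue. The forecaster argued that the small ring would still give poor orbital overlap, so the barrier should stay high. On the position, the forecaster judged that energy would be released, so the transition state should not come late. It reasoned that the four-centre arrangement would force both partial bonds to be developed at once, which should put the saddle point midway. Both changing bonds were expected to be stretched partial bonds, with the forming one guessed a little longer than the breaking one.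

Let us turn to the geometry the calculation gives. We start from C3-O4 at 1.34 Å at the reactant end of the path, and the new bond ends as C6-C3 at 1.53 Å at the product end of the path. At the saddle point we find 2.23 Å for C6-C3 and 1.84 Å for C3-O4 at the transition state, with a single imaginary frequency of 463i cm-1. A word on the bookkeeping: the bond orders are of Wiberg's kind, in the IAO basis and the charges are IAO charges, at B3LYP-D3(BJ)/def2-SVP. By that count C3-O4 has covered 64% of the way to its product bond order at the transition state, while C6-C3 has covered 25% of the way to its product bond order. On the sequence, along the path C3-O4 changes before C6-C3, and the path runs in one stage. The calculation also gives a charge of -0.33 e on O4 at the reactant end of the path and then a charge of -0.53 e on O4 at the transition state.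

Then we ask how high the climb is. For the energies, barriers are counted from the minimum at the reactant end of the path; unless something else is named they are given in electronic energy, in the gas phase, at ωB97M-V/def2-TZVP//B3LYP-D3(BJ)/def2-SVP. The calculation gives a barrier of 39.4 kcal/mol in electronic energy above the minimum at the reactant end of the path at ωB97M-V/def2-TZVP//B3LYP-D3(BJ)/def2-SVP in the gas phase. The step ends with a reaction energy of -21.2 kcal/mol in electronic energy between the minima at the two ends of the path at ωB97M-V/def2-TZVP//B3LYP-D3(BJ)/def2-SVP in the gas phase.

We go through the items one by one. For the new bond, the blind forecast of 2.00 Å for C6-C3 at the transition state came out 0.23 Å too short. For the old bond, the forecast of 1.90 Å for C3-O4 came out 0.06 Å too long, which counts as a hit. On where the saddle point lies, the blind forecast that the transition state would be central holds: the transition state is central. On the height, the blind forecast of 32.0 kcal/mol for the barrier in electronic energy above the minimum at the reactant end of the path at ωB97M-V/def2-TZVP//B3LYP-D3(BJ)/def2-SVP in the gas phase came out 7.4 kcal/mol too low.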